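A: The bonds to make and break sit in `CS[C:3](=[S:5])[O:8][c:9]1ccccc1-c1ccco1>>CS[C:3]([S:5][c:9]1ccccc1-c1ccco1)=[O:8]`: C9-S5 forms and C9-O8 breaks.

B: What happens at C3, the carbon that holds both O8 and S5?

A: C3 keeps both neighbours. O8-C3 rises to a double bond and C3-S5 drops to a single bond. The methylthio group on C3 appears on both sides of the arrow, and so does the furan ring on the aryl group.

The step drawn here, read from left to right, is a 1,3 shift of an aryl group from oxygen to sulfur in O-aryl thiono compounds.

B: How high is the saddle point? And is its height one number, or does it depend on the kind of energy and on the starting point of the count?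

A: We need a convention for the count. The setting, unless another is named: electronic energy, ωB97M-V/def2-TZVP//B3LYP-D3(BJ)/def2-SVP, the gas phase, with a barrier measured from the reactant at its lowest located minimum. The calculation places the saddle point at a 42.6 kcal/mol barrier above the reactant at its lowest located minimum, in electronic energy at ωB97M-V/def2-TZVP//B3LYP-D3(BJ)/def2-SVP in the gas phase.

B: That is the bare electronic energy. What comes with the vibrations?

A: Zero-point energy is the vibrational energy that a molecule keeps even in its lowest vibrational state. With that term included, the step shows a 40.7 kcal/mol barrier above the reactant at its lowest located minimum, in electronic energy with zero-point energy at ωB97M-V/def2-TZVP//B3LYP-D3(BJ)/def2-SVP in the gas phase.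

B: And at the level of the geometry optimisation?

A: There the barrier, counted from the reactant at its lowest located minimum, falls by 1.9 kcal/mol when electronic energy with zero-point energy takes the place of electronic energy at B3LYP-D3(BJ)/def2-SVP in the gas phase.

B: Enthalpy is the next kind on the way to free energy.

A: Enthalpy brings a 40.8 kcal/mol barrier above the reactant at its lowest located minimum, in enthalpy at ωB97M-V/def2-TZVP//B3LYP-D3(BJ)/def2-SVP in the gas phase. At the geometry level, the barrier, counted from the reactant at its lowest located minimum, falls by 1.8 kcal/mol when enthalpy takes the place of electronic energy at B3LYP-D3(BJ)/def2-SVP in the gas phase.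

B: Then free energy, with its choices.

A: The harmonic treatment gives a 40.7 kcal/mol barrier above the reactant at its lowest located minimum, in free energy (harmonic, 1 atm) at ωB97M-V/def2-TZVP//B3LYP-D3(BJ)/def2-SVP in the gas phase. Grimme's treatment of the low modes gives a 40.6 kcal/mol barrier above the reactant at its lowest located minimum, in free energy (low modes after Grimme, 1 atm) at ωB97M-V/def2-TZVP//B3LYP-D3(BJ)/def2-SVP in the gas phase.

B: And the standard state?

A: The harmonic figure becomes a 40.7 kcal/mol barrier above the reactant at its lowest located minimum, in free energy (harmonic, 1 M) at ωB97M-V/def2-TZVP//B3LYP-D3(BJ)/def2-SVP in the gas phase. The low-mode figure becomes a 40.6 kcal/mol barrier above the reactant at its lowest located minimum, in free energy (low modes after Grimme, 1 M) at ωB97M-V/def2-TZVP//B3LYP-D3(BJ)/def2-SVP in the gas phase.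

B: Now the starting point. The path has a reactant end of its own. What is the count from there?

A: From that minimum, the step has a 41.7 kcal/mol barrier above the minimum at the reactant end of the path, in electronic energy at ωB97M-V/def2-TZVP//B3LYP-D3(BJ)/def2-SVP in the gas phase.

B: Where does the step lead, once C9-S5 stands and C9-O8 is gone?

A: The step has a reaction energy of -10.7 kcal/mol between the minima at the two ends of the path, in electronic energy at B3LYP-D3(BJ)/def2-SVP in the gas phase. The path shows a reaction energy of -12.6 kcal/mol between the minima at the two ends of the path, in electronic energy at ωB97M-V/def2-TZVP//B3LYP-D3(BJ)/def2-SVP in the gas phase.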